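`F/[CH:4]=[CH:6]/[CH:9]=[CH2:5].O=C1C=CC(=O)[CH:2]=[C:7]1Br>>O=C1C=CC(=O)[C@@H:2]2[CH2:5][CH:9]=[CH:6][C@H:4](F)[C@:7]12Br`

`C/[CH:4]=[CH:6]/[CH:9]=[CH2:5].O=C1C=CC(=O)[CH:2]=[C:7]1Br>>C[C@H:4]1[CH:6]=[CH:9][CH2:5][C@H:2]2C(=O)C=CC(=O)[C@@:7]12Br`

One class holds both reactions shown: taken from left to right as drawn, either one is a Diels-Alder reaction.

The single change between the two structures is one group: a fluorine atom in the fluoro member, a methyl group in the methyl member. On the left-hand side of each reaction stand two separate molecules. One is an open chain of four carbons, C4, C6, C9 and C5, with a double bond between C4 and C6 and another between C9 and C5. The other is a six-membered ring with two carbonyl groups, a double bond between C2 and C7, and a bromine atom on C7. On the right-hand side stands one molecule of two fused six-membered rings. In both members C5-C2 and C4-C7 form, and these two new bonds close the ring of C2, C5, C9, C6, C4 and C7. C6-C4, C5-C9 and C2-C7 each drop to a single bond, and C9-C6 rises to a double bond. The changed group stands on C4 on both sides, directly on an atom whose bonds change: on the left-hand side C4 is an end of the open chain, and on the right-hand side it is a ring atom bonded to C6 and C7.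

Both reaction energies are defined alike: the difference between the separate, relaxed molecules of the two sides, with the left-hand side subtracted; two reaction energies within 1.0 kcal/mol of each other are too close to call; otherwise the more negative one is named as the lower; the reaction energies compared are electronic ones, for the gas phase; the four numbers rest on the structures optimised at B3LYP-D3(BJ)/def2-SVP. For the reaction energy at B3LYP-D3(BJ)/def2-SVP the calculation returns -42.6 kcal/mol for the fluoro member and -40.3 kcal/mol for the methyl member: the fluoro member is lower in reaction energy by 2.3 kcal/mol. At B3LYP-D3(BJ)/def2-TZVP the reaction energy of the fluoro member is -33.4 kcal/mol and that of the methyl member -31.8 kcal/mol: the fluoro member is lower in reaction energy by 1.6 kcal/mol. Subtracting the fluoro member's reaction energy from the methyl member's gives the energy of a formal exchange: the methyl member's reaction forwards, the fluoro member's backwards. The fluoro member's reaction energy shifts by +9.2 kcal/mol between B3LYP-D3(BJ)/def2-SVP and B3LYP-D3(BJ)/def2-TZVP; the methyl member's shifts by +8.5 kcal/mol; the difference was +2.3 kcal/mol and becomes +1.6 kcal/mol: a change of 0.7 kcal/mol. The count for this class covers 3,580 pairs built from 3,825 reactions: by size, reaction energies shift by 7.7 kcal/mol in the median and differences change by 0.4 kcal/mol; eight in ten differences change by no more than 0.9 kcal/mol; of 2,304 pairs with a lower member at B3LYP-D3(BJ)/def2-SVP, that member is still the lower at B3LYP-D3(BJ)/def2-TZVP in 2,049, the other one in 27, and the call is too close in 228; this pair is part of that count. Given a further pair from this class, no correction is applied: the difference at B3LYP-D3(BJ)/def2-SVP is taken over at B3LYP-D3(BJ)/def2-TZVP, and eight times out of ten that misses by 0.9 kcal/mol or less; of the 2,304 ranked pairs the ranking survives in 2,049; one reaction energy alone shifts by 7.7 kcal/mol in the median, at least double the 0.4 kcal/mol of a difference; the counts compare one setting with the other and give no verdict on either level. This pair: a change of 0.7 kcal/mol in the difference, within the 0.9 kcal/mol that covers eight pairs in ten; the ranking is the same both times: the fluoro member lies lower at B3LYP-D3(BJ)/def2-SVP and at B3LYP-D3(BJ)/def2-TZVP.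

How often such an estimate holds was counted on some computed cases of the class; for further cases it may hold less often.

On the same geometries the more reliable ωB97M-V/def2-TZVP gives reaction energies of -44.6 kcal/mol for the fluoro member and -42.5 kcal/mol for the methyl member.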